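Reading `CO[CH:6]=[C:5]=O.CC[C:9](C)=[C:3]=O>>CC[C@:9]1(C)[C:5](=O)[C@H:6](OC)[C:3]1=O`, the bonds to be made are C6-C3 and C5-C9, while C6-C5 and C9-C3 each drop to a single bond, and no bond breaks outright. The step drawn here, read from left to right, is a [2+2] cycloaddition of two ketenes to a cyclobutane-1,3-dione.

In the methoxy ketene `CO[CH:6]=[C:5]=O`, C6 bears one hydrogen and a methoxy group and is double-bonded to C5, the ketene carbonyl carbon, which has its oxygen as the second double-bond partner. In the dialkyl ketene `CC[C:9](C)=[C:3]=O`, C9 bears a methyl group and an ethyl group and carries no hydrogen, and it is double-bonded to C3, the carbonyl carbon of that molecule. Each new bond therefore joins the substituted end of one ketene to the carbonyl carbon of the other: C6-C3 links the methoxy-bearing carbon to the carbonyl carbon of the dialkyl ketene, and C5-C9 links the carbonyl carbon of the methoxy ketene to the carbon bearing the two alkyl groups. The carbon-oxygen double bonds at C3 and C5 are drawn on both sides of the arrow.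

What is new in `CC[C@:9]1(C)[C:5](=O)[C@H:6](OC)[C:3]1=O` is a four-membered carbon ring, in which C3 and C5 are ketone carbons, each bonded to both C6 and C9. C6 now bears its hydrogen and methoxy group as a ring carbon, and C9 is a quaternary ring carbon with its methyl and ethyl groups. The drawing specifies a configuration at both C6 and C9.

On geometries from B3LYP-D3(BJ)/def2-SVP throughout: electronic energies in the gas phase, with barriers from the separated molecules. Between B3LYP/def2-SVP and B3LYP-D3(BJ)/def2-SVP this step's barrier moves by -7.8 kcal/mol: from 20.8 kcal/mol to 13.0 kcal/mol. For that change the class's median is -6.1 kcal/mol over 99 steps computed alike; eight of ten lie between -8.0 kcal/mol and -4.8 kcal/mol; this step lies inside that span. For a next step of this class computed alike: add the class's median to the barrier at B3LYP/def2-SVP and allow for 1.9 kcal/mol: in eight of ten or more of these steps the sum lay that near the barrier at B3LYP-D3(BJ)/def2-SVP. For this step too the sum came within the allowance: 14.7 kcal/mol, 1.7 kcal/mol from its barrier at B3LYP-D3(BJ)/def2-SVP; taken as it is, the barrier at B3LYP/def2-SVP misses that at B3LYP-D3(BJ)/def2-SVP by 7.8 kcal/mol; this step is itself among the 99 steps counted.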